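Look first at what hangs on the reacting atoms. Take the chloro member, `Cl[c:2]1[cH:7][cH:1][cH:3]o1`, and its partner, the fluorinated benzaldehyde `[O:4]=[CH:5]c1cccc(F)c1`. The furan carries chlorine on C2 and a plain hydrogen on C3, the two ring carbons that flank the ring oxygen. The aldehyde brings C5 and O4, with the fluorinated aryl ring and a hydrogen on C5. The reaction as drawn is `Cl[c:2]1o[cH:3][cH:1][cH:7]1.Fc1cccc([CH:5]=[O:4])c1>>Fc1cccc([C@@H:5]2[C@H:3]3O[C@:2](Cl)([CH:7]=[CH:1]3)[O:4]2)c1`.

Two bonds form, C3-C5 and C2-O4, and the reacting atoms make a ring of six atoms at the transition state. C5-O4 drops to a single bond, and so do C3-C1 and C7-C2. C1-C7 rises to a double bond. The old ring oxygen ends up bridging C2 and C3.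

All five members use this same aldehyde, and only the group on C2 changes. The other four furans are the methoxy member `CO[c:2]1[cH:7][cH:1][cH:3]o1`, the methylthio member `CS[c:2]1[cH:7][cH:1][cH:3]o1`, the bromo member `Br[c:2]1[cH:7][cH:1][cH:3]o1` and the ethyl member `CC[c:2]1[cH:7][cH:1][cH:3]o1`. By the atom bound to C2 they fall into three sets: a halogen in chloro and bromo, oxygen or sulfur in methoxy and methylthio, and carbon in ethyl. In every case the group sits directly on the carbon that takes up O4, across the ring oxygen from C3.

From the structures alone, the forecaster reasoned that the furan would push electrons into the carbonyl. It thought that electron deficiency would build up at C2 during the step. A group on C2 that could feed that deficiency should lower the barrier. Methoxy should be the best such donor through its lone pair, and the forecaster judged that two oxygens on one carbon would help further. Methylthio should come next, with lone pairs that would overlap less well. Ethyl was expected to be a weak donor in the middle. Both halogens should raise the barrier. The forecaster thought that chlorine would withdraw less than bromine here and that its lone pairs would match carbon better, and it concluded that bromo would be the highest.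

Unless something else is named, an energy here is an electronic energy at ωB97M-V/def2-TZVP on geometries from B3LYP-D3(BJ)/def2-SVP in the gas phase and a barrier is counted from the separated molecules. The blind forecast that the barriers would rise in the order the methoxy member, the methylthio member, the ethyl member, the chloro member and the bromo member holds as far as the calculation tells them apart: in rising order of the barrier in electronic energy above the separated molecules at ωB97M-V/def2-TZVP//B3LYP-D3(BJ)/def2-SVP in the gas phase: the methoxy member, 14.6 kcal/mol; the methylthio member, 20.5 kcal/mol, and the ethyl member, 21.2 kcal/mol, about the same; the chloro member, 23.6 kcal/mol, and the bromo member, 24.3 kcal/mol, about the same. The spread comes out as a range of 9.7 kcal/mol between the lowest and the highest value of the barrier in electronic energy above the separated molecules at ωB97M-V/def2-TZVP//B3LYP-D3(BJ)/def2-SVP in the gas phase in the series.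

What does each step give overall? For chlorine on C2 the calculation has a reaction energy for the chloro member of 1.2 kcal/mol in electronic energy between the separate, relaxed molecules of the two sides at ωB97M-V/def2-TZVP//B3LYP-D3(BJ)/def2-SVP in the gas phase. Oxygen on C2 brings a reaction energy for the methoxy member of -4.2 kcal/mol in electronic energy between the separate, relaxed molecules of the two sides at ωB97M-V/def2-TZVP//B3LYP-D3(BJ)/def2-SVP in the gas phase. Sulfur there brings a reaction energy for the methylthio member of 2.5 kcal/mol in electronic energy between the separate, relaxed molecules of the two sides at ωB97M-V/def2-TZVP//B3LYP-D3(BJ)/def2-SVP in the gas phase. With bromine on C2 the figure is a reaction energy for the bromo member of 1.9 kcal/mol in electronic energy between the separate, relaxed molecules of the two sides at ωB97M-V/def2-TZVP//B3LYP-D3(BJ)/def2-SVP in the gas phase. Carbon on C2 comes to a reaction energy for the ethyl member of 0.9 kcal/mol in electronic energy between the separate, relaxed molecules of the two sides at ωB97M-V/def2-TZVP//B3LYP-D3(BJ)/def2-SVP in the gas phase.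

Now the new carbon-carbon bond at the transition state. In rising order of the length of C3-C5 at the transition state: the methylthio member, 1.78 Å; the methoxy member, 1.83 Å; the bromo member, 1.87 Å, and the chloro member, 1.87 Å, and the ethyl member, 1.88 Å, about the same. Does that distance go along with the barrier? Among the five members, in five of the six pairs that differ in both, the lower barrier in electronic energy above the separated molecules at ωB97M-V/def2-TZVP//B3LYP-D3(BJ)/def2-SVP in the gas phase goes with the shorter C3-C5 distance at the transition state, in the other one with the longer; in two further pairs the barrier differs though that distance does not.

The other new bond is C2-O4. The oxygen and sulfur cases show C2-O4 at 2.08 Å at the transition state of the methoxy member and C2-O4 at 2.05 Å at the transition state of the methylthio member. The other three show C2-O4 at 1.97 Å at the transition state of the chloro member, C2-O4 at 1.97 Å at the transition state of the bromo member and C2-O4 at 1.97 Å at the transition state of the ethyl member. Does this second distance go along with the barrier? Among the five members, in every pair that differs in both, the lower barrier in electronic energy above the separated molecules at ωB97M-V/def2-TZVP//B3LYP-D3(BJ)/def2-SVP in the gas phase goes with the longer C2-O4 distance at the transition state; in three further pairs the barrier differs though that distance does not.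

Bond orders are Wiberg bond orders in the IAO basis, at B3LYP-D3(BJ)/def2-SVP. For the carbon-carbon bond, in rising order of the share of its change in bond order that C3-C5 has made at the transition state: the chloro member, 63%, and the bromo member, 64%, and the ethyl member, 64%, and the methoxy member, 67%, about the same; the methylthio member, 73%. The carbon-oxygen bond gives a second list: in rising order of the share of its change in bond order that C2-O4 has made at the transition state: the methoxy member, 33%; the methylthio member, 39%, and the chloro member, 41%, and the bromo member, 42%, and the ethyl member, 43%, about the same. At the transition state of the methoxy member, C2-O4 is less advanced than C3-C5. At the transition state of the methylthio member, C2-O4 is less advanced than C3-C5. C3-C5 is further along than C2-O4 at the transition state of the bromo member. The transition state is central in all five members.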